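Look first at what sits on the reacting atoms. In the diene `[CH2:1]=[CH:3]/[CH:6]=[CH:4]/C`, C4 bears a methyl group and C1 is a plain methylene end. In its partner `CO/[CH:5]=[CH:8]/[N+](=O)[O-]`, C5 bears a methoxy group and C8 a nitro group. C1-C8 forms and C4-C5 forms, so a six-membered ring closes to `CO[C@H:5]1[C@H:8]([N+](=O)[O-])[CH2:1][CH:3]=[CH:6][C@@H:4]1C`. In the drawn structures C3-C6 rises to a double bond, while C1-C3, C4-C6 and C8-C5 drop to single bonds.

What would you guess from that alone? The forecaster reasoned that the nitro group activates the alkene and that the methoxy group partly undoes this. It thought the methyl group should make the diene somewhat richer in electrons. A barrier of middling height was expected on those grounds. The forecaster argued that trading two pi bonds for two sigma bonds should release energy, and it thought the lost conjugation of the alkene with its two groups would trim that release slightly.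

Now you need an energy, and a convention with it: unless something else is named, an energy here is an electronic energy at ωB97M-V/def2-TZVP on geometries from B3LYP-D3(BJ)/def2-SVP in the gas phase, and a barrier is counted from the separated molecules. For this endo saddle point the calculation finds a barrier in electronic energy above the separated molecules at ωB97M-V/def2-TZVP//B3LYP-D3(BJ)/def2-SVP in the gas phase that comes to 22.6 kcal/mol. On the height of the climb, the blind forecast of 19.5 kcal/mol for the barrier in electronic energy above the separated molecules at ωB97M-V/def2-TZVP//B3LYP-D3(BJ)/def2-SVP in the gas phase came out 3.1 kcal/mol too low. The product side comes with a -44.2 kcal/mol reaction energy in electronic energy between the separate, relaxed molecules of the two sides at ωB97M-V/def2-TZVP//B3LYP-D3(BJ)/def2-SVP in the gas phase. The blind forecast of -32.0 kcal/mol for the reaction energy in electronic energy between the separate, relaxed molecules of the two sides at ωB97M-V/def2-TZVP//B3LYP-D3(BJ)/def2-SVP in the gas phase came out 12.2 kcal/mol too high.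

Is that the only barrier you can quote? Change the kind of energy. Zero-point energy is the vibrational energy that a molecule keeps even in its lowest state. With it included you get a barrier in electronic energy with zero-point energy above the separated molecules at ωB97M-V/def2-TZVP//B3LYP-D3(BJ)/def2-SVP in the gas phase that comes to 24.4 kcal/mol. Next comes a barrier in enthalpy above the separated molecules at ωB97M-V/def2-TZVP//B3LYP-D3(BJ)/def2-SVP in the gas phase that comes to 23.4 kcal/mol. The free energy is another matter, with a barrier in free energy (harmonic, 1 atm) above the separated molecules at ωB97M-V/def2-TZVP//B3LYP-D3(BJ)/def2-SVP in the gas phase that comes to 38.3 kcal/mol. Treat the low modes differently and you have a barrier in free energy (low modes after Grimme, 1 atm) above the separated molecules at ωB97M-V/def2-TZVP//B3LYP-D3(BJ)/def2-SVP in the gas phase that comes to 38.6 kcal/mol. Change the standard state as well and the same saddle point shows a barrier in free energy (low modes after Grimme, 1 M) above the separated molecules at ωB97M-V/def2-TZVP//B3LYP-D3(BJ)/def2-SVP in the gas phase that comes to 36.7 kcal/mol.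

What do other levels say? Here, on the geometries optimised at B3LYP-D3(BJ)/def2-SVP, the saddle point's and those of the minima on both sides, the barrier in electronic energy above the separated molecules in the gas phase comes to 15.7 kcal/mol at B3LYP-D3(BJ)/def2-SVP, 15.8 kcal/mol at B3LYP-D3(BJ)/6-31G(d), 19.5 kcal/mol at ωB97X-D/def2-SVP, 24.6 kcal/mol at ωB97X-D/def2-TZVP and 22.6 kcal/mol at ωB97M-V/def2-TZVP. Against the geometry's own level, in electronic energy in the gas phase, the change from B3LYP-D3(BJ)/def2-SVP to ωB97X-D/def2-TZVP//B3LYP-D3(BJ)/def2-SVP raises the barrier, counted from the separated molecules, by 8.9 kcal/mol. And a solvent model? For acetonitrile, going from the gas phase to the SMD (solvation model based on density) continuum model of acetonitrile at B3LYP-D3(BJ)/def2-SVP, in electronic energy, moves the barrier, counted from the separated molecules, by 0.5 kcal/mol, which counts as about the same. For toluene, going from the gas phase to the SMD (solvation model based on density) continuum model of toluene at B3LYP-D3(BJ)/def2-SVP, in electronic energy, moves the barrier, counted from the separated molecules, by 1.0 kcal/mol, which counts as about the same.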